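Bonds to make and break, read off `C[C:5](C)=[S+:8][O-:1].COC(=O)[C:7](SC)=[CH2:9]>>COC(=O)[C@@:7]1(SC)[O:1][S:8][C:5](C)(C)[CH2:9]1`: C5-C9 and O1-C7 are the two that form, and both belong to the same step. No bond breaks outright: C5-S8 drops to a single bond and C9-C7 drops to a single bond, while S8-O1 is a single line in both drawings. As drawn, from left to right, this step is a 1,3-dipolar cycloaddition of a sulfine (a thiocarbonyl oxide) to an alkene.

Note to self on who is who. The sulfine `C[C:5](C)=[S+:8][O-:1]` is the three-atom partner, a chain of C5, S8 and O1 with S8 in the middle. S8 carries the formal plus charge and O1 the formal minus charge. C5 bears two methyl groups and no hydrogen. The alkene `[CH2:9]=[C:7](SC)C(=O)OC` is the two-atom partner. C9 is a bare methylene end with its two hydrogens. C7 has no hydrogen; it carries a methyl ester group through the carbonyl carbon and a methylthio group through its sulfur. The pairing as drawn: the methylene end C9 goes to the dimethyl carbon C5, and the substituted carbon C7 goes to O1.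

New in `COC(=O)[C@:7]1(SC)[CH2:9][C:5](C)(C)[S:8][O:1]1` is a five-membered ring of C7, O1, S8, C5 and C9, and the formal charges are gone. C5 now bears S8, C9 and its two methyl groups. S8 links O1 and C5. C9 is a ring methylene between C5 and C7. C7 holds O1, C9, the ester group and the methylthio group, and it is drawn as a stereocentre. At the saddle point the reacting atoms form a ring of five atoms, and the shape is endo, with the ester carbonyl group s-cis to the reacting C9-C7 double bond.

On geometries from B3LYP-D3(BJ)/def2-SVP throughout: electronic energies in the gas phase, with barriers from the complex of the two partners. The barriers here count from the complex to which the two molecules first bind: at B3LYP-D3(BJ)/def2-SVP it lies 13.0 kcal/mol below them, and from them the barrier would read -0.1 kcal/mol, a negative number. The depth of the complex is no sharp number here: in a double-zeta basis close partners borrow each other's basis functions, and that lowers both the complex and the transition state by a few kcal/mol against the separated molecules. 12.9 kcal/mol at B3LYP-D3(BJ)/def2-SVP, 17.4 kcal/mol at B3LYP-D3(BJ)/def2-TZVP: this step's barrier moves by +4.5 kcal/mol between the two. Over 450 steps of the class, computed alike, that change has a median of +5.7 kcal/mol; its middle eight tenths run from +4.5 kcal/mol to +6.9 kcal/mol: this step lies at the lower edge of that span. For a next step of this class computed alike: add the class's median to the barrier at B3LYP-D3(BJ)/def2-SVP and allow for 1.2 kcal/mol: in eight of ten or more of these steps the sum lay that near the barrier at B3LYP-D3(BJ)/def2-TZVP. For this step too the sum came within the allowance: 18.6 kcal/mol, 1.2 kcal/mol from its barrier at B3LYP-D3(BJ)/def2-TZVP; with nothing added the two barriers lie 4.5 kcal/mol apart; this step is itself among the 450 steps counted.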